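I start with what is drawn. The reactant is `C=[CH:8][NH:3][C:4](=C)[O:6]O`. N3 carries one hydrogen and sits between two carbons. One is C8, the inner carbon of a vinyl group. The other is C4, which bears a terminal methylene group through a double bond and also holds O6. O6 belongs to a hydroperoxy group, so it has a second oxygen behind it, and that oxygen holds a hydrogen.

Now the products. They are `C=[CH:8][O:6]O` and `C=[C:4]=[NH:3]`. I compare atom by atom. In the peroxide fragment, O6 sits on the vinyl carbon, so C8-O6 forms. The vinyl group has left nitrogen, so N3-C8 breaks. The hydroperoxy group has left its old carbon, so C4-O6 breaks. In the other fragment, N3-C4 rises to a double bond. The whole step reads `C=[CH:8][NH:3][C:4](=C)[O:6]O>>C=[CH:8][O:6]O.C=[C:4]=[NH:3]`.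

I count the atoms that take part: C8, N3, C4, O6. At the saddle point these reacting atoms form a ring of four atoms. The vinyl group and the hydroperoxy group bond to each other in that ring, and one molecule gives two.

I need a convention before any energy: barriers are counted from the minimum at the reactant end of the path; unless something else is named they are given in electronic energy, in the gas phase, at B3LYP-D3(BJ)/def2-SVP. The saddle point and the minima on both sides were optimised at that level, and the other levels are single points on those structures.

My questions are these. How high is the barrier for this four-atom exchange? What does the dispersion term do to it? What does the step to the other level do to it?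

I take the dispersion term as the opening item: at B3LYP-D3(BJ)/def2-SVP, in electronic energy, the D3(BJ) dispersion term moves the barrier, counted from the minimum at the reactant end of the path, by 0.4 kcal/mol, which counts as about the same.

Next I turn to the other level: set against B3LYP-D3(BJ)/def2-SVP, M06-2X/def2-TZVP//B3LYP-D3(BJ)/def2-SVP raises the barrier, counted from the minimum at the reactant end of the path, by 2.4 kcal/mol, both in electronic energy in the gas phase.

Now the barriers themselves, in the same order: keeping the structures of the saddle point and of the minima on both sides as B3LYP-D3(BJ)/def2-SVP gave them, the barrier in electronic energy above the minimum at the reactant end of the path in the gas phase is 84.6 kcal/mol at B3LYP-D3(BJ)/def2-SVP, 85.0 kcal/mol at B3LYP/def2-SVP and 87.0 kcal/mol at M06-2X/def2-TZVP.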